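`CC(C)C[C@@H:1]1[CH:8]=[CH:2][S:7]1>>CC(C)C/[CH:1]=[CH:8]/[CH:2]=[S:7]`

`Fc1ccc([C@H:1]2[CH:8]=[CH:2][S:7]2)cc1>>Fc1ccc(/[CH:1]=[CH:8]/[CH:2]=[S:7])cc1`

The two reactions shown share their class: either one, taken from left to right as drawn, is a four-electron ring opening of a 2H-thiete.

Same in both, left-hand side: a four-membered ring of C1, C8, C2 and S7, with a double bond between C2 and C8. S7 is bonded to C1 and C2. C1 is the saturated ring carbon, carrying one hydrogen and the group that varies. Same in both, right-hand side: no ring, just an open chain running C1, C8, C2, S7, with S7 at its end. Now the bond changes, which read alike for the two members. S7-C1 breaks, and no bond appears between atoms that were unconnected on the left. C1-C8 rises to a double bond. S7-C2 rises to a double bond as well, and C2-C8 drops to a single bond. The one thing swapped is the group on C1: isobutyl in the isobutyl member, 4-fluorophenyl in the 4-fluorophenyl member. On the left it sits directly on an atom whose bonds change, the ring carbon holding S7. On the right it is still on C1, now a double-bonded carbon at the chain end opposite S7. The isobutyl group joins C1 through its methylene carbon. The 4-fluorophenyl group joins C1 through a ring carbon, with fluorine para to that carbon.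

A reaction energy is, for both members, the difference between the reactant and the product, each at its lowest located minimum, left-hand side subtracted from right-hand side; lower means further towards the negative; at 1.0 kcal/mol or less apart, two reaction energies are too close to call; the four numbers rest on the structures optimised at B3LYP-D3(BJ)/def2-SVP; neither the kind of energy nor the medium changes: each number is an electronic reaction energy in the gas phase.

The isobutyl member has a reaction energy of -10.5 kcal/mol at B3LYP-D3(BJ)/def2-SVP, the 4-fluorophenyl member one of -14.7 kcal/mol; the 4-fluorophenyl member's reaction energy is the lower of the two, by 4.2 kcal/mol.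

At B3LYP-D3(BJ)/def2-TZVP the isobutyl member shows a reaction energy of -10.7 kcal/mol, the 4-fluorophenyl member one of -14.5 kcal/mol: the 4-fluorophenyl member is lower in reaction energy by 3.8 kcal/mol.

The difference, the 4-fluorophenyl member's reaction energy less the isobutyl member's, is itself a reaction energy: that of a formal exchange, the 4-fluorophenyl member's reaction run forwards and the isobutyl member's run backwards.

As the level changes, the isobutyl member's reaction energy shifts by -0.2 kcal/mol, the 4-fluorophenyl member's by +0.2 kcal/mol; that takes the difference from -4.2 kcal/mol to -3.8 kcal/mol: a change of 0.4 kcal/mol.

Within the class (54 counted pairs from 45 reactions), signs aside, the median is 0.4 kcal/mol for a reaction energy's shift and 0.5 kcal/mol for a difference's change, and 1.2 kcal/mol bounds the change in eight pairs out of ten; ranking is possible at B3LYP-D3(BJ)/def2-SVP for 40 pairs: at B3LYP-D3(BJ)/def2-TZVP the ranking comes out the same in 38, opposite in none, too close to call in 2; this pair was itself counted.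

For one more pair from the class, no correction is applied: the difference at B3LYP-D3(BJ)/def2-SVP is taken over at B3LYP-D3(BJ)/def2-TZVP, and eight times out of ten that misses by 1.2 kcal/mol or less; the lower member stays the lower in 38 of 40 pairs that can be ranked; here the difference is no steadier than a single reaction energy, whose median shift is 0.4 kcal/mol against 0.5 kcal/mol; the 1.2 kcal/mol reflects how the differences scatter, not how accurate either level is.

In this pair the difference changes by 0.4 kcal/mol, within the rule's 1.2 kcal/mol; and the 4-fluorophenyl member keeps the lower reaction energy from B3LYP-D3(BJ)/def2-SVP to B3LYP-D3(BJ)/def2-TZVP.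

How often such an estimate holds was counted on some computed cases of the class; for further cases it may hold less often.

With the geometries unchanged, a better level, ωB97M-V/def2-TZVP, gives reaction energies of -4.8 kcal/mol for the isobutyl member and -7.1 kcal/mol for the 4-fluorophenyl member.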